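A: Start with `C[C:6]1=[CH:3][C:2](=O)[C@@H:9]1c1ccco1` and `C[C:6]1=[CH:3][C:2](=O)[C@@H:9]1C1OCCO1`. Both are four-membered rings holding a ketone, a methyl group and one further substituent. C2 carries the carbonyl oxygen, C3 a hydrogen, C6 the methyl group and C9 the group that differs: 2-furyl in one member, a dioxolanyl group in the other.

B: So the change sits directly on a reacting atom?

A: Yes. C2-C9 breaks and the ring opens to a ketene. C6-C9 rises to a double bond, C2-C3 rises to a double bond and C3-C6 drops to a single bond.

B: What would one look for at C9, from the structures alone?

A: The forecaster reasoned that C9 changes from a saturated centre to a planar alkene carbon. It reasoned that a group able to share electron density would stabilise the orbital developing there. The forecaster pictured the flat 2-furyl group lining up its pi system with the forming double bond. That conjugation should be partly switched on at the transition state. The electron-rich furan should also donate into the ketene-forming fragment.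

B: And the other group?

A: The dioxolanyl group was thought to have no pi system to offer. Its two oxygens should make it a mild inductive acceptor. The forecaster expected the 2-furyl member to open more easily and by a definite gap.

B: Which barriers does the calculation give?

A: Energies are given in electronic energy at ωB97M-V/def2-TZVP//B3LYP-D3(BJ)/def2-SVP in the gas phase, unless something else is named, and a barrier is counted from the minimum at the reactant end of the path. The blind forecast that the 2-furyl member would have the lower barrier holds: the barrier in electronic energy above the minimum at the reactant end of the path at ωB97M-V/def2-TZVP//B3LYP-D3(BJ)/def2-SVP in the gas phase for the 2-furyl member, 29.6 kcal/mol, is lower than that for the 1,3-dioxolan-2-yl member, 32.4 kcal/mol. On the size of the gap, the blind forecast of 3.0 kcal/mol for the gap by which the 2-furyl member would lie below the other, both barriers taken in electronic energy above the minimum at the reactant end of the path at ωB97M-V/def2-TZVP//B3LYP-D3(BJ)/def2-SVP in the gas phase, came out 0.2 kcal/mol too large, which counts as a hit.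

B: Stated from one member to the other?

A: Across the change on C9, the barrier in electronic energy above the minimum at the reactant end of the path at ωB97M-V/def2-TZVP//B3LYP-D3(BJ)/def2-SVP in the gas phase of the 1,3-dioxolan-2-yl member lies 2.8 kcal/mol above that of the 2-furyl member.

B: Now the transition states. Take the bond at the changed carbon.

A: One convention for what follows: the bond orders are of Wiberg's kind, in the IAO basis, at B3LYP-D3(BJ)/def2-SVP. At the bond that breaks, C2-C9 at the transition state of the 2-furyl member, 2.16 Å, and that bond at the transition state of the 1,3-dioxolan-2-yl member, 2.19 Å, are about the same.

B: And the position along the path?

A: The transition state is late in both members.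

B: Where does each step end?

A: For the whole step, the reaction energy in electronic energy between the minima at the two ends of the path at ωB97M-V/def2-TZVP//B3LYP-D3(BJ)/def2-SVP in the gas phase for the 1,3-dioxolan-2-yl member, 3.6 kcal/mol, is higher than that for the 2-furyl member, -1.3 kcal/mol.

B: And the barriers from the geometry calculations themselves?

A: The 2-furyl member shows a barrier for the 2-furyl member of 25.6 kcal/mol in electronic energy above the minimum at the reactant end of the path at B3LYP-D3(BJ)/def2-SVP in the gas phase. The other member shows a barrier for the 1,3-dioxolan-2-yl member of 29.2 kcal/mol in electronic energy above the minimum at the reactant end of the path at B3LYP-D3(BJ)/def2-SVP in the gas phase.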